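What could the forecaster see? Only the drawn structures, the bonds that change, and the question asked. No number of the calculation was in view. I start from the same place, with `C[N:5]1C(N)(N)N[CH:7]=[CH:8]1>>C[N@+:5]12C(N)(N)N[C@H:7]1[CH-:8]2`.

I read the reactant `C[N:5]1[CH:8]=[CH:7]NC1(N)N`. It is a five-membered ring. N5 carries a methyl group and is bonded to C8. C8 and C7 share a double bond. The change is N5-C7, which forms. That closes a ring of three atoms: N5, C7 and C8. In the product `C[N@@+:5]12[CH-:8][C@@H:7]1NC2(N)N` N5 bears a formal positive charge. C8 bears a formal negative charge. C8-C7 drops to a single bond.

Now the forecast. The forecaster reasoned that the nitrogen attacks a carbon of the double bond it already sits on. It reasoned that the negative charge on C8 would have nowhere to spread. The forecaster thought that the neighbouring nitrogen should feed electrons into the double bond, so the attack would run against polarity. The forecaster concluded that the step should be strongly uphill. It reasoned that the transition state should therefore be late, with the new bond mostly made. The forecaster inferred that the N5-C7 distance there should lie close to its product value. It expected the barrier to exceed the uphill reaction energy and to be very high.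

I turn to the calculation, geometry before energy. The saddle point has a single imaginary frequency of 750i cm-1. As for the path, along the path the bonds change in one stage. The calculation gives N5-C7 at 1.76 Å at the transition state, and then N5-C7 at 1.46 Å at the product end of the path.

How far has the bond come? A convention comes in here: the bond orders are of Wiberg's kind, in the IAO basis and the charges are IAO charges, at B3LYP-D3(BJ)/def2-SVP. The calculation gives N5-C7 with a bond order of 0.53 at the transition state and C8-C7 with a bond order of 1.30. On progress, N5-C7 stands at 53% of its change in bond order. For the charges the calculation gives -0.23 e on N5 at the reactant end of the path and -0.13 e on C7. At the saddle point it gives -0.16 e on N5 at the transition state and 0.16 e on C7.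

Now the energies. The convention: energies are given in electronic energy at ωB97M-V/def2-TZVP//B3LYP-D3(BJ)/def2-SVP in the gas phase, unless something else is named, and a barrier is counted from the minimum at the reactant end of the path. The calculation gives a reaction energy of 72.3 kcal/mol in electronic energy between the minima at the two ends of the path at ωB97M-V/def2-TZVP//B3LYP-D3(BJ)/def2-SVP in the gas phase. For the climb it gives an 89.0 kcal/mol barrier in electronic energy above the minimum at the reactant end of the path at ωB97M-V/def2-TZVP//B3LYP-D3(BJ)/def2-SVP in the gas phase.

I go item by item. On the length of the new bond: the blind forecast of 1.72 Å for N5-C7 at the transition state came out 0.04 Å too short, which counts as a hit. On the position of the transition state: the blind forecast that the transition state would be late does not hold: this is a central transition state. On the barrier: the blind forecast of 48.0 kcal/mol for the barrier in electronic energy above the minimum at the reactant end of the path at ωB97M-V/def2-TZVP//B3LYP-D3(BJ)/def2-SVP in the gas phase came out 41.0 kcal/mol too low.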